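Which bonds change in the step drawn here, and how high is its barrier? In the reaction `Cc1ccc([C:5]2=[CH:8][CH2:6]C[CH2:9]2)cc1>>Cc1ccc([C:5]2=[CH:9]C[CH:6]=[CH:8]2)cc1.[H][H]`, a para-tolyl group sits on C5, and that carbon shares the ring's double bond with C8. The step drawn here, read from left to right, is a loss of dihydrogen from a five-membered ring (a 1,4-elimination across the ring).

The reactant `Cc1ccc([C:5]2=[CH:8][CH2:6]C[CH2:9]2)cc1` is a cyclopentene with the para-tolyl group on one alkene carbon. Its five ring carbons run from C5 to C8, on to C6, through an unlabelled methylene carbon to C9, and back to C5. C5 bears the aryl group and carries no hydrogen. C8, its partner in the double bond, bears one hydrogen. C6 is a methylene carbon joined to C8, and it carries H6 and one other hydrogen. C9 is a methylene carbon joined to C5, and it carries H9 and one other hydrogen. H6 and H9 therefore stand on two different ring carbons, and these two carbons are linked through the unlabelled methylene carbon on one side and through C8 and C5 on the other. The benzene ring and its methyl group hold none of the reacting atoms.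

Two bonds break, H6-C6 and C9-H9, and one bond forms, H6-H9, which gives dihydrogen, `[H][H]`. In the ring, C6-C8 rises to a double bond, C5-C9 rises to a double bond, and C8-C5 drops to a single bond. The ring product `Cc1ccc([C:5]2=[CH:9]C[CH:6]=[CH:8]2)cc1` is a cyclopentadiene that keeps the para-tolyl group on C5, and C6 and C9 now each bear one hydrogen.

Barriers from the reactant at its lowest located minimum, in electronic energy, in the gas phase, on geometries optimised at B3LYP-D3(BJ)/def2-SVP. +0.1 kcal/mol: by so much this step's barrier moves from B3LYP-D3(BJ)/def2-SVP, 61.1 kcal/mol, to B3LYP-D3(BJ)/def2-TZVP, 61.2 kcal/mol. Eight of ten of the 149 steps of its class computed alike show a move between +0.3 kcal/mol and +1.7 kcal/mol, with a median of +0.9 kcal/mol: this step lies under the lower end of that span. In eight of ten or more of these steps the class's median, added to the barrier at B3LYP-D3(BJ)/def2-SVP, gave the barrier at B3LYP-D3(BJ)/def2-TZVP to within 0.8 kcal/mol: on a next step of the class computed alike allow for that much. On this step itself 61.1 kcal/mol with the median added gives 62.0 kcal/mol, 0.8 kcal/mol from the 61.2 kcal/mol at B3LYP-D3(BJ)/def2-TZVP: within that allowance.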